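In `CC[C:1](=[O:3])[CH:10]=[C:9]=[O:8]` an ethyl group sits on the carbonyl carbon C1, and a lone hydrogen sits on C10, the carbon that links C1 to the ketene carbon C9. In `CO[C:6]#[CH:4]` a methoxy group sits on the alkyne carbon C6, and a hydrogen sits on the other alkyne carbon, C4. The right-hand side of the arrow is a single molecule, `CC[c:1]1[o:3][c:6](OC)[cH:4][c:9](=[O:8])[cH:10]1`, with a six-membered ring.

As drawn, from left to right, this step is a [4+2] cycloaddition of an alpha-oxoketene with an alkyne to a 4H-pyran-4-one.

Drawing it out at the bench, you join the two ends of the ketone-ketene chain to the two alkyne carbons. The carbonyl oxygen O3 picks up the methoxy-bearing carbon C6, and O3-C6 is a new bond. The ketene carbon C9 picks up the hydrogen-bearing carbon C4, and C9-C4 is the second new bond. Neither of these two bonds has a counterpart that breaks: no atom leaves, and every atom of both molecules is found in the product. What gives way is bond order within the old skeleton. O3-C1 drops to a single bond, C10-C9 drops to a single bond, and C1-C10 rises to a double bond. C6-C4 goes from a triple bond to a double bond. O8 ends up as a carbonyl oxygen on the ring at C9, and the ethyl group on C1 and the methoxy group on C6 are now ring substituents.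

Throughout this class two molecules become one; the geometries, the harmonic frequencies and the energies all come from one level, B3LYP-D3(BJ)/def2-SVP in the gas phase; each reaction energy is the difference between the separate, relaxed molecules of the two sides: what the product side has, less what the reactant side has; 298.15 K, every species an ideal gas at 1 atm. The electronic reaction energy of this step, -75.4 kcal/mol, becomes -55.2 kcal/mol in free energy: the correction amounts to +20.2 kcal/mol. +15.9 kcal/mol is the entropy term by itself: two freely moving molecules have become one, which trades translation and rotation for vibration; beside the entropy term stands +4.3 kcal/mol of zero-point energy and thermal enthalpy. Over 22,021 computed steps of every class in which two molecules become one (up to 28 non-hydrogen atoms), +18.1 kcal/mol is the median correction, and from +16.1 kcal/mol to +19.7 kcal/mol lie four in five; without a class to go by, the estimate is the electronic reaction energy plus 18.1 kcal/mol, give or take 2.0 kcal/mol. That margin comes from the classes counted, most of them cycloadditions, and does not hold for every class: many steps that join two molecules add only about 15 kcal/mol. Narrowed to this class (277 counted steps) the median correction is +18.8 kcal/mol and four in five fall between +17.5 kcal/mol and +20.1 kcal/mol; the step told here stands over that range. The reaction energy in free energy of a further step of this class is estimated by its electronic reaction energy plus 18.8 kcal/mol, the margin being 1.3 kcal/mol, that range's farthest reach from its median; the two margins come from how far the corrections scatter; the error of the level itself is in neither. The coarser rule, worked on this step, gives -57.3 kcal/mol where the calculation has -55.2 kcal/mol: 2.1 kcal/mol apart, outside the coarser rule's margin of 2.0 kcal/mol. By the class's median, -75.4 kcal/mol plus 18.8 kcal/mol, the estimate for this step is -56.6 kcal/mol: a gap of 1.4 kcal/mol to the computed -55.2 kcal/mol, outside the class's margin of 1.3 kcal/mol; the nearer estimate is the class's.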